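How high is the barrier of this step, and how much does that number depend on the level of theory?

In `[CH2:3]=[N+:1]=[N-:2].C[C:8]#[C:9]c1ccccc1>>C[C:8]1=[C:9](c2ccccc2)[N:2]=[N:1][CH2:3]1`, two bonds have to form, C3-C8 and N2-C9. Nothing has to break outright: C3-N1 drops to a single bond, and C8-C9 drops to a double bond. Now place the atoms. In the diazo compound, C3 is the methylene carbon and N2 is the terminal nitrogen, with N1 between them; N1 carries the positive formal charge and N2 the negative one. In the alkyne, C8 bears the methyl group and C9 bears the phenyl group. The drawn product is a ring of five atoms: C3, N1, N2, C9 and C8.

As drawn, from left to right, this step is a 1,3-dipolar cycloaddition of a diazo compound to an alkyne.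

At the saddle point the reacting atoms form a ring of five atoms. The saddle point and the minima on both sides were optimised at B3LYP-D3(BJ)/def2-SVP, and every other level here is a single point on those structures. That gives one saddle point and four levels of theory, and two questions are open. What does each change of level do to the barrier? And what is the barrier at each level?

The setting, unless another is named: electronic energy, B3LYP-D3(BJ)/def2-SVP, the gas phase, with a barrier measured from the separated molecules.

Take the dispersion term of the geometry's own level to begin with. At B3LYP-D3(BJ)/def2-SVP, in electronic energy, the D3(BJ) dispersion term lowers the barrier, counted from the separated molecules, by 5.9 kcal/mol. Now keep the basis set and change the functional. Going from B3LYP-D3(BJ)/def2-SVP to ωB97X-D/def2-SVP//B3LYP-D3(BJ)/def2-SVP, in electronic energy in the gas phase, raises the barrier, counted from the separated molecules, by 3.1 kcal/mol. Then change the basis set as well. Going from B3LYP-D3(BJ)/def2-SVP to ωB97X-D/6-311+G(d,p)//B3LYP-D3(BJ)/def2-SVP, in electronic energy in the gas phase, raises the barrier, counted from the separated molecules, by 3.5 kcal/mol.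

The barriers themselves come in the same order, opening with the geometry's own level. The calculation finds a barrier that comes to 16.0 kcal/mol in electronic energy above the separated molecules at B3LYP-D3(BJ)/def2-SVP in the gas phase. Leaving out the dispersion term, the step has a barrier that comes to 21.9 kcal/mol in electronic energy above the separated molecules at B3LYP/def2-SVP//B3LYP-D3(BJ)/def2-SVP in the gas phase. With the functional changed and the basis set kept, the step shows a barrier that comes to 19.1 kcal/mol in electronic energy above the separated molecules at ωB97X-D/def2-SVP//B3LYP-D3(BJ)/def2-SVP in the gas phase. With the basis set changed as well, the step has a barrier that comes to 19.5 kcal/mol in electronic energy above the separated molecules at ωB97X-D/6-311+G(d,p)//B3LYP-D3(BJ)/def2-SVP in the gas phase.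

What about the two ends of the path? The same four levels answer in the same order. The geometry's own level has a reaction energy of -52.7 kcal/mol in electronic energy between the separate, relaxed molecules of the two sides at B3LYP-D3(BJ)/def2-SVP in the gas phase. Leaving out the dispersion term, the step has a reaction energy of -45.8 kcal/mol in electronic energy between the separate, relaxed molecules of the two sides at B3LYP/def2-SVP//B3LYP-D3(BJ)/def2-SVP in the gas phase. With the functional changed and the basis set kept, the step shows a reaction energy of -58.6 kcal/mol in electronic energy between the separate, relaxed molecules of the two sides at ωB97X-D/def2-SVP//B3LYP-D3(BJ)/def2-SVP in the gas phase. With the basis set changed as well, the step has a reaction energy of -55.9 kcal/mol in electronic energy between the separate, relaxed molecules of the two sides at ωB97X-D/6-311+G(d,p)//B3LYP-D3(BJ)/def2-SVP in the gas phase.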